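`C[C:6]#[N+:3][N-:10]/[CH:2]=[C:8](/C(F)F)[CH3:1]`

H1-C6 has to be made and H1-C1 has to be broken in `C[C:6]#[N+:3][N-:10]/[CH:2]=[C:8](/C(F)F)[CH3:1]>>C/[CH:6]=[N:3]/[N:10]=[CH:2]\[C:8](C(F)F)=[CH2:1]`. The step drawn here, read from left to right, is a [1,6] shift of hydrogen from a methyl group, cis to the dipole on the far carbon of the vinyl group, to the nitrile carbon of an N-vinyl nitrile imine, giving an azine. This shift is one of two rival steps of this nitrile imine, and this calculation does not show it to beat the other, ring closure to a 4H-pyrazole. In the reactant, C6 carries a methyl group and a triple bond to N3. N3 bears a formal positive charge, and N10, bonded to it, bears a formal negative charge. N10 is bonded to C2, a vinyl carbon with one hydrogen of its own, and C2 is double-bonded to C8. C8 carries a difluoromethyl group and the methyl carbon C1, and H1 is one of the three hydrogens on C1. C1 and C6 are the two ends of the chain C6, N3, N10, C2, C8, C1, and H1 passes from one end to the other. Along that chain, N3-C6 goes from a triple to a double bond, C2-N10 rises to a double bond, C8-C2 drops to a single bond and C1-C8 rises to a double bond. In the neutral azine, C6 now bears the former H1 beside its methyl group, C1 is a methylene end on C8, and the formal charges are gone. Both barriers are electronic energies in the gas phase, counted from the reactant at its lowest located minimum, on geometries from B3LYP-D3(BJ)/def2-SVP. 26.4 kcal/mol at B3LYP-D3(BJ)/def2-SVP, 26.8 kcal/mol at B3LYP-D3(BJ)/def2-TZVP: this step's barrier moves by +0.4 kcal/mol between the two. In its class 99 steps are computed alike, median move +0.5 kcal/mol; eight of ten moves range from +0.3 kcal/mol to +1.0 kcal/mol: this step lies inside that span. A small median move, +0.5 kcal/mol: the allowance is what to mind; the barrier at B3LYP-D3(BJ)/def2-TZVP of a next step computed alike is estimated by its barrier at B3LYP-D3(BJ)/def2-SVP with the class's median added, give or take 0.5 kcal/mol: among the steps counted the allowance covered eight of ten or more. If nothing is added, this step's barrier at B3LYP-D3(BJ)/def2-SVP is 0.4 kcal/mol off the one at B3LYP-D3(BJ)/def2-TZVP; the median puts the sum at 26.9 kcal/mol, a distance of 0.1 kcal/mol: within the allowance. The 99 steps counted do not include this step.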